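I look at what is drawn. `Cl[C:3]1=[CH:8]C[CH:5]=[CH:6]1` is a five-membered ring with two carbon-carbon double bonds. Chlorine sits on C3, an inner carbon of the diene, right beside the terminus C8. The other terminus, C5, has C6 beside it, and C6 carries hydrogen. A methylene group links C8 and C5. The second molecule, `O=C[C:2](Cl)=[CH2:9]`, carries chlorine and the formyl group on the same carbon, C2. Its other alkene carbon, C9, is a methylene end.

Each diene terminus must bond to one alkene carbon, and I count two ways to pair them. In the meta pairing, C8-C2 and C5-C9 form. In the para pairing, C8-C9 and C5-C2 form. In both, C2-C9 drops to a single bond, C8-C3 and C6-C5 drop to single bonds, and C3-C6 rises to a double bond. Each pairing then goes by two names, exo and endo. That makes four paths from the same two molecules. Exo meta is `Cl[C:3]1=[CH:8]C[CH:5]=[CH:6]1.O=C[C:2](Cl)=[CH2:9]>>O=C[C@@:2]1(Cl)[C@H:8]2C[C@H:5]([CH:6]=[C:3]2Cl)[CH2:9]1`, and endo para is `Cl[C:3]1=[CH:8]C[CH:5]=[CH:6]1.O=C[C:2](Cl)=[CH2:9]>>O=C[C@:2]1(Cl)[C@H:5]2C[C@H:8]([C:3](Cl)=[CH:6]2)[CH2:9]1`.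

So my questions are set. Which new bond has come further on each path? How high is each barrier? Can I name one path out of the four?

I need my conventions in place. Bond orders are Wiberg bond orders in the IAO basis, at B3LYP-D3(BJ)/def2-SVP. Barriers are counted from the separated molecules; unless something else is named they are given in electronic energy, in the gas phase, at ωB97M-V/def2-TZVP//B3LYP-D3(BJ)/def2-SVP.

I start with exo meta. Here C5 meets the methylene end C9, and C8 meets C2, the carbon with chlorine and the formyl group. The optimised structure has lengths of 2.70 Å for C8-C2 and 1.98 Å for C5-C9 at the transition state of the exo meta path. On bond order, the two forming bonds have made 35% of their change in bond order on average. Alongside that stands a synchronicity of 0.53 at the transition state of the exo meta path. The path has a barrier on the exo meta path of 11.7 kcal/mol in electronic energy above the separated molecules at ωB97M-V/def2-TZVP//B3LYP-D3(BJ)/def2-SVP in the gas phase.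

Now endo meta, with the same atoms meeting. The calculation has lengths of 2.71 Å for C8-C2 and 1.98 Å for C5-C9 at the transition state of the endo meta path. On bond order, the two forming bonds have made 34% of their change in bond order on average. I note a synchronicity of 0.52 at the transition state of the endo meta path. This path comes to a barrier on the endo meta path of 12.5 kcal/mol in electronic energy above the separated molecules at ωB97M-V/def2-TZVP//B3LYP-D3(BJ)/def2-SVP in the gas phase.

I turn to the para pairing, starting with endo para. Now C8 meets the methylene end C9, and C5 meets C2. I find lengths of 2.00 Å for C8-C9 and 2.75 Å for C5-C2 at the transition state of the endo para path. On bond order, the two forming bonds have made 32% of their change in bond order on average. Beside it stands a synchronicity of 0.48 at the transition state of the endo para path. The path has a barrier on the endo para path of 10.7 kcal/mol in electronic energy above the separated molecules at ωB97M-V/def2-TZVP//B3LYP-D3(BJ)/def2-SVP in the gas phase.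

Exo para remains, with the same atoms meeting. Its optimised structure has lengths of 1.99 Å for C8-C9 and 2.78 Å for C5-C2 at the transition state of the exo para path. On bond order, the two forming bonds have made 32% of their change in bond order on average. I note a synchronicity of 0.47 at the transition state of the exo para path. This path shows a barrier on the exo para path of 10.0 kcal/mol in electronic energy above the separated molecules at ωB97M-V/def2-TZVP//B3LYP-D3(BJ)/def2-SVP in the gas phase.

All four barriers are now on the same zero, so I set them side by side. Across the series I have a range of 2.5 kcal/mol between the lowest and the highest value of the barrier in electronic energy above the separated molecules at ωB97M-V/def2-TZVP//B3LYP-D3(BJ)/def2-SVP in the gas phase in the series. What about the two para paths? The barrier in electronic energy above the separated molecules at ωB97M-V/def2-TZVP//B3LYP-D3(BJ)/def2-SVP in the gas phase of the endo para path and that of the exo para path lie 0.7 kcal/mol apart, which counts as about the same. The exo para path and the endo para path lie too close to name a winner.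

Does the pairing separate the paths under one name? For exo, the barrier in electronic energy above the separated molecules at ωB97M-V/def2-TZVP//B3LYP-D3(BJ)/def2-SVP in the gas phase on the exo para path, 10.0 kcal/mol, is lower than that on the exo meta path, 11.7 kcal/mol. For endo, the barrier in electronic energy above the separated molecules at ωB97M-V/def2-TZVP//B3LYP-D3(BJ)/def2-SVP in the gas phase on the endo meta path, 12.5 kcal/mol, is higher than that on the endo para path, 10.7 kcal/mol.

Where do the saddle points stand on the way to product? The transition state is early in all four paths.

Which new bond has come further in the meta pairing? At the transition state of the exo meta path, C5-C9 is further along than C8-C2, and at the transition state of the endo meta path, C8-C2 is less advanced than C5-C9. I ask the same of the para pairing. At the transition state of the endo para path, C8-C9 is further along than C5-C2, and at the transition state of the exo para path, C8-C9 is further along than C5-C2.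

One question is left: what do the four products come to, measured against the starting molecules? In rising order of the reaction energy in electronic energy between the separate, relaxed molecules of the two sides at ωB97M-V/def2-TZVP//B3LYP-D3(BJ)/def2-SVP in the gas phase: the exo para path, -32.2 kcal/mol, and the endo para path, -32.0 kcal/mol, and the endo meta path, -31.6 kcal/mol, and the exo meta path, -31.4 kcal/mol, about the same.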